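Notes to self, the step at hand: `Cc1ccc[n:3]c1.[CH2:5]1[O:1][O:4]1>>Cc1ccc[n+:3]([O-:1])c1.[CH2:5]=[O:4]`. Structures first. On the left, N3 is a ring nitrogen bonded to two ring carbons, each of which bears a hydrogen. The methyl group stands on the ring carbon next to one of those two, so no group other than hydrogen sits directly on N3's neighbours. The other molecule, `[CH2:5]1[O:1][O:4]1`, is a three-membered ring. Its atoms are C5, O1 and O4: C5 is a methylene carbon with two hydrogens, and O1 and O4 are bonded to each other as well as to C5. On the right, O1 stands on N3, with a formal plus charge on N3 and a formal minus charge on O1, and C5 and O4 leave as the separate molecule `[CH2:5]=[O:4]`. So N3-O1 forms, O1-O4 breaks and O1-C5 breaks, while O4-C5 rises to a double bond.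

The step drawn here, read from left to right, is an oxidation of a pyridine at nitrogen to its N-oxide by a dioxirane.

How high is the barrier, and what energy separates the two sides? And how far do those two numbers differ from level to level on identical structures?

The saddle point and the minima on both sides were optimised at B3LYP-D3(BJ)/def2-SVP in gas phase. Every other level here is a single point on those geometries. For the notes, what follows is electronic energy at B3LYP-D3(BJ)/def2-SVP in the gas phase, with each barrier counted from the separated molecules, wherever nothing else is named.

The calculation gives a barrier that comes to 9.3 kcal/mol above the separated molecules, in electronic energy at B3LYP-D3(BJ)/def2-SVP in the gas phase. Between the two sides it finds a reaction energy that comes to -34.7 kcal/mol between the separate, relaxed molecules of the two sides, in electronic energy at B3LYP-D3(BJ)/def2-SVP in the gas phase.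

Start with the level that keeps the same basis set, B3LYP/def2-SVP. Here the step has a barrier that comes to 12.4 kcal/mol above the separated molecules, in electronic energy at B3LYP/def2-SVP//B3LYP-D3(BJ)/def2-SVP in the gas phase. The two sides are separated by a reaction energy that comes to -34.0 kcal/mol between the separate, relaxed molecules of the two sides, in electronic energy at B3LYP/def2-SVP//B3LYP-D3(BJ)/def2-SVP in the gas phase. Set against B3LYP-D3(BJ)/def2-SVP, B3LYP/def2-SVP//B3LYP-D3(BJ)/def2-SVP raises the barrier, counted from the separated molecules, by 3.1 kcal/mol; both barriers are in electronic energy in the gas phase.

Now a level that changes functional and basis set at once, PBE0-D3(BJ)/def2-TZVP. On the same structures the step has a barrier that comes to 13.6 kcal/mol above the separated molecules, in electronic energy at PBE0-D3(BJ)/def2-TZVP//B3LYP-D3(BJ)/def2-SVP in the gas phase. For the two sides there is a reaction energy that comes to -31.1 kcal/mol between the separate, relaxed molecules of the two sides, in electronic energy at PBE0-D3(BJ)/def2-TZVP//B3LYP-D3(BJ)/def2-SVP in the gas phase. Set against B3LYP-D3(BJ)/def2-SVP, PBE0-D3(BJ)/def2-TZVP//B3LYP-D3(BJ)/def2-SVP raises the barrier, counted from the separated molecules, by 4.3 kcal/mol; both barriers are in electronic energy in the gas phase.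

The remaining two levels share one basis set, so I take them as a pair. M06-2X/6-311+G(d,p) comes next. The step now has a barrier that comes to 20.4 kcal/mol above the separated molecules, in electronic energy at M06-2X/6-311+G(d,p)//B3LYP-D3(BJ)/def2-SVP in the gas phase. The two sides come out with a reaction energy that comes to -29.1 kcal/mol between the separate, relaxed molecules of the two sides, in electronic energy at M06-2X/6-311+G(d,p)//B3LYP-D3(BJ)/def2-SVP in the gas phase. Set against B3LYP-D3(BJ)/def2-SVP, M06-2X/6-311+G(d,p)//B3LYP-D3(BJ)/def2-SVP raises the barrier, counted from the separated molecules, by 11.1 kcal/mol; both barriers are in electronic energy in the gas phase.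

That leaves ωB97X-D/6-311+G(d,p). The saddle point here gives a barrier that comes to 15.2 kcal/mol above the separated molecules, in electronic energy at ωB97X-D/6-311+G(d,p)//B3LYP-D3(BJ)/def2-SVP in the gas phase. For the two sides the calculation has a reaction energy that comes to -32.6 kcal/mol between the separate, relaxed molecules of the two sides, in electronic energy at ωB97X-D/6-311+G(d,p)//B3LYP-D3(BJ)/def2-SVP in the gas phase. Set against B3LYP-D3(BJ)/def2-SVP, ωB97X-D/6-311+G(d,p)//B3LYP-D3(BJ)/def2-SVP raises the barrier, counted from the separated molecules, by 5.9 kcal/mol; both barriers are in electronic energy in the gas phase.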